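Start with what you can read off the drawing, the groups on and next to the reacting atoms, and keep the reaction in front of you: `C/C(OC(C)C)=[C:2]1/[CH2:6][C:7](=O)[O:8]1>>CC(OC(C)C)=[C:2]=[CH2:6].O=[C:7]=[O:8]`. As drawn, from left to right, this step is a loss of carbon dioxide from a 4-alkylidene beta-lactone to an allene.

What is the molecule on the left? It holds a ring of four atoms, a lactone. Inside that ring, C2 is joined to the methylene carbon C6 and to the ring oxygen O8, and C7, the carbonyl carbon, is joined to C6 and O8. What hangs on C2? A double bond leads out of the ring to a carbon that carries a methyl group and an isopropoxy group, and you find the ether oxygen of that group two bonds from C2. C6 carries two hydrogens.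

And on the right? You have two molecules: the allene, with C2 as its central carbon and C6 as its methylene end, and carbon dioxide, made of C7, O8 and the carbonyl oxygen. Which bonds are gone? C6-C7 breaks and O8-C2 breaks, two bonds, both in the ring. Which are new? No pair of atoms is joined on the right that was unjoined on the left. C6-C2 rises to a double bond, and C7-O8 rises to a double bond.

Both reaction energies are differences between the separate, relaxed molecules of the two sides, product side less reactant side; the class is one in which one molecule becomes two; the geometries, the harmonic frequencies and the energies all come from one level, B3LYP-D3(BJ)/def2-SVP in the gas phase. This step's reaction energy is -1.0 kcal/mol in electronic energy and -4.2 kcal/mol with zero-point energy: a correction of -3.2 kcal/mol. Zero-point energy is what vibrations hold even at absolute zero; two molecules made from one have fewer vibrations together than the one had. For the 8,144 computed steps of whatever class in which one molecule becomes two, the largest with 24 non-hydrogen atoms, the median correction is -3.8 kcal/mol, four in five from -5.0 kcal/mol to -2.4 kcal/mol; without a class to go by, the estimate is the electronic reaction energy less 3.8 kcal/mol, give or take 1.4 kcal/mol. The 60 steps counted for this class have their median correction at -3.1 kcal/mol, and four in five of the corrections lie between -3.3 kcal/mol and -2.9 kcal/mol; the step told here stands inside that range. The reaction energy with zero-point energy of a further step of this class is estimated by its electronic reaction energy less 3.1 kcal/mol, the margin being 0.2 kcal/mol (how far that range reaches from its median); what the margin covers is the correction's spread, not the error of a reaction energy. This step by the coarser rule: -4.8 kcal/mol, against -4.2 kcal/mol from the calculation, a gap of 0.6 kcal/mol, inside that rule's margin of 1.4 kcal/mol. By the class's rule the estimate is -1.0 kcal/mol less 3.1 kcal/mol, or -4.1 kcal/mol: a gap of 0.1 kcal/mol to the computed -4.2 kcal/mol, inside that rule's margin of 0.2 kcal/mol; of the two the class's rule lands nearer.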